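`C/[CH:8]=[CH:1]\[CH2:9][O:3]/[CH:4]=[CH:7]/c1ccc(Cl)cc1`

Let us start with what stands on the board. C8 carries a methyl group and is joined by a double bond to C1. C1 is bonded to the methylene carbon C9, and C9 sits on the ether oxygen O3. On the other side of O3 we find C4, double-bonded to C7, and C7 carries the chlorophenyl group. We write the step out in full: `C/[CH:8]=[CH:1]\[CH2:9][O:3]/[CH:4]=[CH:7]/c1ccc(Cl)cc1>>C[C@H:8]([CH:1]=[CH2:9])[C@H:7](c1ccc(Cl)cc1)[CH:4]=[O:3]`. Reading the two sides against each other, we see that C7-C8 forms and O3-C9 breaks. C4-O3 rises to a double bond and C9-C1 rises to a double bond, while C7-C4 drops to a single bond and C1-C8 drops to a single bond. The drawn product has an aldehyde carbon at C4 and a vinyl group made of C1 and C9. The step drawn here, read from left to right, is a Claisen-type [3,3]-sigmatropic rearrangement of an allyl vinyl or allyl aryl ether, sulfide or amine. The six reacting atoms C8, C1, C9, O3, C4 and C7 make up a ring at the transition state, and its shape is a boat.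

What should we look for? From the structures one would expect one continuous stage through one saddle point, with no intermediate. The forecaster reasoned that the chlorophenyl group on C7 should stabilize partial charge or radical character there during the loosening of the carbon-oxygen bond. It reasoned that O3-C9 should therefore change ahead of C7-C8. The forecaster judged that the transition state would be central because the bond changes should balance in progress overall. The forecaster reasoned that conjugation with the aryl group should bring the barrier down somewhat and that the boat should push it up, mistakenly supposing that methyl and aryl are brought close in this boat, where each in fact faces a hydrogen across the forming bond. The forecaster concluded with a single figure from that balance.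

Now we walk along the path from the reactant end. What follows is electronic energy at B3LYP-D3(BJ)/def2-SVP in the gas phase, with each barrier counted from the minimum at the reactant end of the path, wherever nothing else is named. Charges are IAO charges and bond orders are Wiberg bond orders in the IAO basis.

How many stages does the path have? The blind forecast that the path would run in one stage holds: the path has a single stage.

How high does the saddle point stand? The calculation gives a 36.1 kcal/mol barrier at ωB97M-V/def2-TZVP//B3LYP-D3(BJ)/def2-SVP in the gas phase, in electronic energy, above the minimum at the reactant end of the path. For the path itself we have a 29.4 kcal/mol barrier at B3LYP-D3(BJ)/def2-SVP in the gas phase, in electronic energy, above the minimum at the reactant end of the path. The blind forecast of 29.0 kcal/mol for the barrier in electronic energy above the minimum at the reactant end of the path at B3LYP-D3(BJ)/def2-SVP in the gas phase was 0.4 kcal/mol too low, which counts as a hit.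

Where on the way does the transition state lie? The transition state lies at 38% of the stretch of the path in which the bonds change. The blind forecast that the transition state would be central holds: the two forming and breaking bonds have made 44% of their change in bond order at the transition state, on average: by that measure (under 40% early, over 60% late) it is central; where it lies on the way, in per cent of the stretch, is another measure.

Do C7-C8 and O3-C9 change together, or one after the other? The blind forecast that O3-C9 would change before C7-C8 along the path holds: along the path C7-C8 lags behind O3-C9. O3-C9 is half changed at 29% of the stretch of the path in which the bonds change, and C7-C8 is half changed at 62% of that stretch. At the transition state, O3-C9 is further along than C7-C8.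

We keep our eyes on those same two bonds, C7-C8 and O3-C9, as we go on along the path. For this pair, the point at 51% of the stretch of the path in which the bonds change has an electronic energy at B3LYP-D3(BJ)/def2-SVP in the gas phase of 27.9 kcal/mol above the minimum at the reactant end of the path, with 2.39 Å for C7-C8 (bond order 0.35), 2.22 Å for O3-C9 (0.19). Turning again to C7 and C8, the point at 97% of that stretch has an energy of 6.2 kcal/mol, with 1.73 Å for C7-C8 (bond order 0.85), 2.58 Å for O3-C9 (0.02). The point at 97% of that stretch is not the path's end: its energy stands 15.6 kcal/mol above the minimum at the product end of the path. Over the whole step the calculation gives a reaction energy of -9.4 kcal/mol at B3LYP-D3(BJ)/def2-SVP in the gas phase, in electronic energy, between the minima at the two ends of the path.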